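Where along its path does the saddle point of this step lie, and how does that stand among steps of its own kind?

Let us start at the reactant end of the path, before any bond has started to change. The step, with its reacting atoms labelled, runs `COC(OC)/[CH:8]=[CH:3]/[CH2:5][B:4](C)C>>COC(OC)[C@@H:8]([CH:3]=[CH2:5])[B:4](C)C`. As drawn, from left to right, this step is a 1,3-borotropic shift of an allylboron compound.

Take the left-hand molecule slowly, atom by atom. B4 carries two methyl groups and one carbon chain, and it has three bonds to carbon in all. That chain begins at C5, a methylene carbon bonded to B4 and to C3. C3 bears one hydrogen and is joined by a double bond to C8, which also bears one hydrogen. The double bond is drawn trans, with C5 on one side and the remaining substituent of C8 on the other. That substituent is a dimethoxymethyl group: a carbon with one hydrogen and two methoxy groups. The reacting atoms are therefore B4 with its two methyl groups and the three-carbon stretch C5, C3, C8, with the dimethoxymethyl group on the end away from boron.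

Now the right-hand molecule. Boron still carries its two methyl groups, but its third carbon is now C8. C8 has become a stereocentre, drawn with one configuration, and its four substituents are one hydrogen, B4, the dimethoxymethyl group and C3. C3 is joined by a double bond to C5, a terminal methylene, so C3 and C5 make up a vinyl group on C8.

Comparing the two ends, four bonds change. B4-C8 forms, a new bond between boron and the carbon that holds the dimethoxymethyl group. B4-C5 breaks, and the methylene carbon parts from boron. C5-C3 rises to a double bond. C3-C8 drops to a single bond. Boron has moved from one end of the three-carbon stretch to the other, and the double bond has moved the opposite way. The methyl groups on boron, the two methoxy groups and the hydrogens stay on the atoms that held them in the reactant.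

At B3LYP-D3(BJ)/def2-SVP in the gas phase: electronic energies, counted from the minimum at the reactant end of the path; a bond's progress is the share made of its change in Wiberg bond order between the path's two ends. 13.5 kcal/mol up to the saddle point, +1.8 kcal/mol from end to end of the path. The saddle point has B4-C8 at 1.79 Å (bond order 0.60) and B4-C5 at 1.86 Å (bond order 0.55). 54%: so far, on the mean, the two forming and breaking bonds have come at the saddle point; over 52 steps of the class, computed alike, the median is 54%, and the middle eight tenths run from 51% to 58%: this step lies inside that span. Up to a reaction energy of +5.4 kcal/mol, their median, these steps make up the less uphill half, with saddle points at a median of 53%; the other half at 54%: within a point of each other: in this class the two halves do not part; this step is of the less uphill half. Beside two other classes computed alike, from the most downhill on, each with its median reaction energy and the median of how far the bonds have come at its saddle points: 1,474 steps of the kind a 1,3-dipolar cycloaddition of a nitrile oxide to an alkene: -34.6 kcal/mol, 26%; 53 steps of the kind a transfer of two hydrogens from an amine borane to an imine: -19.8 kcal/mol, 38%; this step's own class, 52 steps: +5.4 kcal/mol, 54%. In this step's class the bonds have come within 4 points of the class's median in eight of ten or more of the steps: so much to allow for on a next step of the class. At the more reliable ωB97M-V/def2-TZVP the median reaction energy for the 1,3-dipolar cycloaddition of a nitrile oxide to an alkene would be about -45 kcal/mol in place of -34.6 kcal/mol.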